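`Cl/[CH:9]=[CH:7]/[CH:4]=[CH2:1].COC(=O)[C:2](Br)=[CH2:8]`

Notes to self on the ring of atoms where everything happens: C1, C4, C7, C9 from the chlorodiene `[CH2:1]=[CH:4]/[CH:7]=[CH:9]/Cl`, plus C8 and C2 from the bromoacrylate `[CH2:8]=[C:2](Br)C(=O)OC`. At the saddle point these reacting atoms form a ring of six atoms, with the diene part s-cis and the approach endo.

Reading the bonds off the drawn structures: C1-C2 forms and C9-C8 forms. C1-C4 drops to a single bond, C7-C9 drops to a single bond, and C2-C8 drops to a single bond. C4-C7 rises to a double bond. C2 carries the bromine and the ester group, C9 carries the chlorine, and both are stereocentres in the cyclohexene `COC(=O)[C@@]1(Br)CC=C[C@@H](Cl)C1`. Full labelled equation for later: `Cl/[CH:9]=[CH:7]/[CH:4]=[CH2:1].COC(=O)[C:2](Br)=[CH2:8]>>COC(=O)[C@@:2]1(Br)[CH2:1][CH:4]=[CH:7][C@@H:9](Cl)[CH2:8]1`.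

Saddle point and minima on both sides were optimised at B3LYP-D3(BJ)/def2-SVP; all other levels are single points on those geometries. Convention for these notes: unless something else is named, an energy here is an electronic energy at B3LYP-D3(BJ)/def2-SVP in the gas phase, and a barrier is counted from the separated molecules.

Questions I want answered. How high is the climb at the geometry's own level? How does the number differ when the level is exchanged, this saddle point only?

Own level to start: the optimisation leads to a barrier in electronic energy above the separated molecules at B3LYP-D3(BJ)/def2-SVP in the gas phase that comes to 10.4 kcal/mol. The product side comes with a -50.2 kcal/mol reaction energy in electronic energy between the separate, relaxed molecules of the two sides at B3LYP-D3(BJ)/def2-SVP in the gas phase.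

Next, another basis set of like size: set against B3LYP-D3(BJ)/def2-SVP, B3LYP-D3(BJ)/6-31G(d)//B3LYP-D3(BJ)/def2-SVP moves the barrier, counted from the separated molecules, by 0.1 kcal/mol, which counts as about the same, both in electronic energy in the gas phase.

Then the triple-zeta single point, for which the calculation gives a barrier in electronic energy above the separated molecules at B3LYP-D3(BJ)/def2-TZVP//B3LYP-D3(BJ)/def2-SVP in the gas phase that comes to 14.8 kcal/mol. As a shift, set against B3LYP-D3(BJ)/def2-SVP, B3LYP-D3(BJ)/def2-TZVP//B3LYP-D3(BJ)/def2-SVP raises the barrier, counted from the separated molecules, by 4.3 kcal/mol, both in electronic energy in the gas phase. The reaction energy there is a -41.6 kcal/mol reaction energy in electronic energy between the separate, relaxed molecules of the two sides at B3LYP-D3(BJ)/def2-TZVP//B3LYP-D3(BJ)/def2-SVP in the gas phase.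

Now the other names in turn. Set against B3LYP-D3(BJ)/def2-SVP, PBE0-D3(BJ)/def2-TZVP//B3LYP-D3(BJ)/def2-SVP raises the barrier, counted from the separated molecules, by 1.8 kcal/mol, both in electronic energy in the gas phase. Set against B3LYP-D3(BJ)/def2-SVP, ωB97X-D/def2-TZVP//B3LYP-D3(BJ)/def2-SVP raises the barrier, counted from the separated molecules, by 9.0 kcal/mol, both in electronic energy in the gas phase. Set against B3LYP-D3(BJ)/def2-SVP, M06-2X/6-31G(d)//B3LYP-D3(BJ)/def2-SVP raises the barrier, counted from the separated molecules, by 3.0 kcal/mol, both in electronic energy in the gas phase.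

Everything side by side, for quick look-up: the barrier in electronic energy above the separated molecules in the gas phase, always with the saddle point and the minima on both sides as optimised at B3LYP-D3(BJ)/def2-SVP, comes to 10.4 kcal/mol at B3LYP-D3(BJ)/def2-SVP, 10.6 kcal/mol at B3LYP-D3(BJ)/6-31G(d), 14.8 kcal/mol at B3LYP-D3(BJ)/def2-TZVP, 13.4 kcal/mol at M06-2X/6-31G(d), 12.2 kcal/mol at PBE0-D3(BJ)/def2-TZVP and 19.4 kcal/mol at ωB97X-D/def2-TZVP.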